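Looking at `C1COC([CH2:4][N+:2]#[C-:1])O1>>C1COC([CH2:4][C:1]#[N:2])O1`, which bonds have to be made and broken, and what stands at the reacting atoms?

The bond C4-C1 has to be made and the bond C4-N2 has to be broken. The step drawn here, read from left to right, is a rearrangement of an isocyanide to a nitrile.

Take the reactant, `[C-:1]#[N+:2][CH2:4]C1OCCO1`, from the ring end. The ring has five members: three carbons and two oxygens. Two of the carbons are methylene groups bonded to each other, and each of them is bonded to one oxygen. The third carbon stands between the two oxygens and carries one hydrogen and one substituent outside the ring. That substituent begins with C4, a methylene carbon. C4 has four single bonds: two to hydrogen, one to the ring carbon between the oxygens, and one to N2. N2 carries a formal positive charge and is joined by a triple bond to C1. C1 is the terminal atom of the chain, carries a formal negative charge and bears no hydrogen. The molecule as a whole is neutral, with its two formal charges on neighbouring atoms.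

Three atoms react, then: C4, N2 and C1. C4 is the only one of them that bears hydrogen. N2 and C1 carry no substituent beyond C4 and each other. The triple bond between N2 and C1 is drawn on both sides of the arrow, and the ring with its two oxygens is drawn the same on both sides as well.

In the product, `[N:2]#[C:1][CH2:4]C1OCCO1`, C4 bears C1 in place of N2, C1 stands between C4 and N2, N2 is the terminal atom of the chain, and both formal charges are gone, which leaves a cyano group on the methylene carbon.

B3LYP-D3(BJ)/def2-SVP for energies, geometries and harmonic frequencies alike, an ideal gas at 298.15 K and 1 atm; in this class one molecule passes through the saddle point, and barriers count from the reactant at its lowest located minimum. From electronic to Gibbs free energy a barrier adds three changes: zero-point energy, thermal enthalpy, and entropy times minus the temperature. The barrier goes from 44.7 kcal/mol in electronic energy to 42.8 kcal/mol in free energy: by -1.9 kcal/mol. Over 192 counted reactions of the class: a median of -1.5 kcal/mol, -1.9 kcal/mol to -1.3 kcal/mol for four in five; here it lies at the lower end of that range. Among these reactions a correction of -1.5 kcal/mol brought the electronic barrier to the one in free energy, within a margin of 0.4 kcal/mol, in at least four cases in five. Here: 43.2 kcal/mol with the median correction, 42.8 kcal/mol by the calculation: 0.4 kcal/mol apart, inside the margin.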